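Reading `CC(=O)c1ccc([C@H:9]2[CH2:1][C:6](C(F)(F)F)=[N:8]2)cc1>>CC(=O)c1ccc(/[CH:9]=[N:8]\[C:6](C(F)(F)F)=[CH2:1])cc1` from left to right, the one bond that has to break is C1-C9. Nothing new joins two unbonded atoms; the rest is a change of bond order: C1-C6 rises to a double bond, N8-C9 rises to a double bond, and C6-N8 drops to a single bond. The trifluoromethyl group stays on C6, and C9 keeps its benzene ring with the acetyl group. The four-membered ring of the left-hand structure is gone on the right.

The step drawn here, read from left to right, is a four-electron ring opening of a 1-azetine.

How high is the pass between these two structures, and what does a height mean here at all? A careful reader asks for the definition before accepting any figure. So the convention comes to the table at once: what follows is electronic energy at ωB97M-V/def2-TZVP on geometries from B3LYP-D3(BJ)/def2-SVP in the gas phase wherever nothing else is named, with each barrier counted from the reactant at its lowest located minimum.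

On that footing, the step has a barrier in electronic energy above the reactant at its lowest located minimum at ωB97M-V/def2-TZVP//B3LYP-D3(BJ)/def2-SVP in the gas phase that comes to 39.0 kcal/mol. But molecules vibrate, even at rest, so what happens once that motion is counted? With zero-point energy the calculation arrives at a barrier in electronic energy with zero-point energy above the reactant at its lowest located minimum at ωB97M-V/def2-TZVP//B3LYP-D3(BJ)/def2-SVP in the gas phase that comes to 37.2 kcal/mol. How big is that shift on its own? Going from electronic energy to electronic energy with zero-point energy at B3LYP-D3(BJ)/def2-SVP in the gas phase lowers the barrier, counted from the reactant at its lowest located minimum, by 1.8 kcal/mol.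

The enthalpy of activation is the enthalpy of the saddle point minus that of the reactant, each being the electronic energy plus its zero-point and thermal terms. For this opening the value is a barrier in enthalpy above the reactant at its lowest located minimum at ωB97M-V/def2-TZVP//B3LYP-D3(BJ)/def2-SVP in the gas phase that comes to 37.1 kcal/mol. Seen as a shift, going from electronic energy to enthalpy at B3LYP-D3(BJ)/def2-SVP in the gas phase lowers the barrier, counted from the reactant at its lowest located minimum, by 1.9 kcal/mol.

A sceptic then asks about free energy, where two further choices have to be known: the treatment of the low modes and the standard state. Take the plain treatment: the opening shows a barrier in free energy (harmonic, 1 atm) above the reactant at its lowest located minimum at ωB97M-V/def2-TZVP//B3LYP-D3(BJ)/def2-SVP in the gas phase that comes to 37.7 kcal/mol. Now change the treatment of the low modes, and the saddle point stands at a barrier in free energy (low modes after Grimme, 1 atm) above the reactant at its lowest located minimum at ωB97M-V/def2-TZVP//B3LYP-D3(BJ)/def2-SVP in the gas phase that comes to 37.5 kcal/mol. What of the standard state? For the plain treatment the step has a barrier in free energy (harmonic, 1 M) above the reactant at its lowest located minimum at ωB97M-V/def2-TZVP//B3LYP-D3(BJ)/def2-SVP in the gas phase that comes to 37.7 kcal/mol. The other treatment brings a barrier in free energy (low modes after Grimme, 1 M) above the reactant at its lowest located minimum at ωB97M-V/def2-TZVP//B3LYP-D3(BJ)/def2-SVP in the gas phase that comes to 37.5 kcal/mol.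

Where does the step lead? The smaller level yields a reaction energy of -9.0 kcal/mol in electronic energy between the minima at the two ends of the path at B3LYP-D3(BJ)/def2-SVP in the gas phase. The opening ends with a reaction energy of -2.9 kcal/mol in electronic energy between the minima at the two ends of the path at ωB97M-V/def2-TZVP//B3LYP-D3(BJ)/def2-SVP in the gas phase.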